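In `CS/[CH:8]=[CH:7]/[CH:9]=[CH2:2].CCC[CH:1]=[O:4]>>CCC[C@H:1]1[C@@H:8](SC)[CH:7]=[CH:9][CH2:2][O:4]1`, the methylthio group sits on C8, a terminal carbon of the diene, and the neighbouring C7 carries hydrogen. The other terminus, C2, is a bare methylene end, and the inner carbon C9 beside it also carries hydrogen. On the partner, the propyl group sits on the carbonyl carbon C1, and the carbonyl oxygen O4 carries no group. The step drawn here, read from left to right, is a hetero-Diels-Alder reaction of a diene with a heterodienophile. Each new bond joins a diene terminus to one end of the carbonyl group: C8 meets the carbon C1, and C2 meets the oxygen O4. C8-C1 and C2-O4 are thus the two new bonds. C7-C9 rises to a double bond, and C8-C7, C9-C2 and C1-O4 each drop to a single bond. The product is a six-membered ring of C1, C8, C7, C9, C2 and O4, in which the carbons bearing the methylthio and propyl groups are neighbours. The saddle point and the minima on both sides were optimised at B3LYP-D3(BJ)/def2-SVP in the gas phase, and every other level here is a single point on those geometries. At the saddle point the reacting atoms form a ring of six atoms, endo with the propyl group as reference. How high is this saddle point, how much energy separates the two sides of the step, and how far do these numbers differ from level to level? Unless the sentence names something else, read every energy as electronic energy at B3LYP-D3(BJ)/def2-SVP in the gas phase and every barrier as measured from the separated molecules. For this step, the calculation gives a barrier of 22.5 kcal/mol in electronic energy above the separated molecules at B3LYP-D3(BJ)/def2-SVP in the gas phase. The overall change comes with a -26.1 kcal/mol reaction energy in electronic energy between the separate, relaxed molecules of the two sides at B3LYP-D3(BJ)/def2-SVP in the gas phase. The next two levels keep the same functional and change the basis set. What do the single points give for the first of them? The saddle point lies at a barrier of 21.6 kcal/mol in electronic energy above the separated molecules at B3LYP-D3(BJ)/6-31G(d)//B3LYP-D3(BJ)/def2-SVP in the gas phase. The two sides are separated by a -26.0 kcal/mol reaction energy in electronic energy between the separate, relaxed molecules of the two sides at B3LYP-D3(BJ)/6-31G(d)//B3LYP-D3(BJ)/def2-SVP in the gas phase. From B3LYP-D3(BJ)/def2-SVP to B3LYP-D3(BJ)/6-31G(d)//B3LYP-D3(BJ)/def2-SVP the barrier, counted from the separated molecules, moves by 0.9 kcal/mol: the two values count as about the same; both barriers are in electronic energy in the gas phase. The second basis set comes next. Here the single points yield a barrier of 26.2 kcal/mol in electronic energy above the separated molecules at B3LYP-D3(BJ)/def2-TZVP//B3LYP-D3(BJ)/def2-SVP in the gas phase. For the overall change they yield a -17.7 kcal/mol reaction energy in electronic energy between the separate, relaxed molecules of the two sides at B3LYP-D3(BJ)/def2-TZVP//B3LYP-D3(BJ)/def2-SVP in the gas phase. From B3LYP-D3(BJ)/def2-SVP to B3LYP-D3(BJ)/def2-TZVP//B3LYP-D3(BJ)/def2-SVP the barrier, counted from the separated molecules, rises by 3.7 kcal/mol; both barriers are in electronic energy in the gas phase. The last level differs in both functional and basis set. What does it give for the same geometries? The saddle point comes out with a barrier of 27.7 kcal/mol in electronic energy above the separated molecules at ωB97X-D/6-311+G(d,p)//B3LYP-D3(BJ)/def2-SVP in the gas phase. The overall change comes out as a -25.8 kcal/mol reaction energy in electronic energy between the separate, relaxed molecules of the two sides at ωB97X-D/6-311+G(d,p)//B3LYP-D3(BJ)/def2-SVP in the gas phase. From B3LYP-D3(BJ)/def2-SVP to ωB97X-D/6-311+G(d,p)//B3LYP-D3(BJ)/def2-SVP the barrier, counted from the separated molecules, rises by 5.2 kcal/mol; both barriers are in electronic energy in the gas phase.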